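Which bonds change in the reaction `Cl[C:1](=[CH2:7])[CH:5]=[O:8].CO[C:3](OC)=[CH2:4]>>CO[C:3]1(OC)[CH2:7][C:1](Cl)=[CH:5][O:8][CH2:4]1`, and what is the barrier of this step?

In `[CH2:7]=[C:1](Cl)[CH:5]=[O:8]` the chlorine sits on C1, which is doubly bonded to the methylene end C7 and singly bonded to C5, the carbon of the aldehyde group, whose oxygen is O8. In `[CH2:4]=[C:3](OC)OC` two methoxy groups sit on C3, which is doubly bonded to the methylene end C4.

As drawn, from left to right, this step is a hetero-Diels-Alder reaction of a heterodiene with an alkene.

The heterodiene is the chain of C7, C1, C5 and O8, and the alkene is the pair C3 and C4. Two bonds form: C7-C3 joins the methylene end of the heterodiene to the carbon with the two methoxy groups, and O8-C4 joins the aldehyde oxygen to the methylene end of the alkene. In the same step C3-C4 drops to a single bond, C7-C1 drops to a single bond, C5-O8 drops to a single bond, and C1-C5 rises to a double bond.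

New in the product `CO[C:3]1(OC)[CH2:4][O:8][CH:5]=[C:1](Cl)[CH2:7]1` is a six-membered ring with one oxygen in it. C3 now bears the two methylene carbons C7 and C4, C4 now bears O8, and the new double bond runs from the chlorine-bearing C1 to C5.

The two barriers are taken from the separated molecules; one level serves throughout, B3LYP-D3(BJ)/def2-SVP, for geometries and harmonic frequencies too; free energies are for ideal gases at 1 atm each, 298.15 K; in this class two molecules meet at the saddle point.

To the electronic barrier are added the changes in zero-point energy and thermal enthalpy and the entropy term, which is minus the temperature times the change in entropy.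

In electronic energy the barrier is 27.2 kcal/mol, in free energy 43.0 kcal/mol: this step's correction comes to +15.8 kcal/mol.

Two molecules become one unit at the saddle point, so free motion turns into vibration: the entropy term alone comes to +15.1 kcal/mol.

Among 153 steps of this class the correction runs from +13.8 kcal/mol to +15.5 kcal/mol in four cases of five, with +14.6 kcal/mol as its median; the step told here lies over that range.

For a further step of the class: its electronic barrier plus 14.6 kcal/mol, margin 0.9 kcal/mol: enough in at least four of five counted steps.

Checked on this step itself: 41.8 kcal/mol from the rule, 43.0 kcal/mol from the calculation, a distance of 1.2 kcal/mol, outside the margin. This step's electronic barrier is better taken from ωB97M-V/def2-TZVP, which on the same geometries gives 35.8 kcal/mol.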